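Problem. Consider the rearrangement `C[C@@H:6]([OH:7])[C@:9](N)(O)[C:5](N)(O)O>>C[CH:6]([C:5](N)(O)O)[C:9](N)(O)[OH:7]`. How high is the barrier of this step, and how long are C5-C6, C9-O7, C5-C9 and C6-O7 at the transition state? The convention for the answer is this: barriers are counted from the minimum at the reactant end of the path; unless something else is named they are given in electronic energy, in the gas phase, at ωB97M-V/def2-TZVP//B3LYP-D3(BJ)/def2-SVP.

Solution. What has to be known at the outset is which atoms move. In the reactant C6 carries a methyl group, the hydroxyl oxygen O7 and C9. C9 carries an amino group, a hydroxyl group and C5. In the product C5 sits on C6 and O7 sits on C9. So C5-C6 and C9-O7 form, while C5-C9 and C6-O7 break. The reacting atoms form a ring of four atoms at the transition state.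

What would one say without a computer? The forecaster reasoned that two single bonds must be weakened at once, and that both migrating groups would be poorly bound while they bridge. It thought that the amino and hydroxyl groups on C9 and on C5 should ease the shift somewhat. With no further driving force in sight, the forecaster expected a barrier above that of ordinary pericyclic steps but below that of a full homolysis. For the geometry, the forecaster pictured O7 as a bridge between the two carbons, with a stretched C6-O7 and a C9-O7 that should be slightly shorter, since it thought that C9 would attract oxygen strongly.

How high is the climb, then? The calculation finds a 99.7 kcal/mol barrier in electronic energy above the minimum at the reactant end of the path at ωB97M-V/def2-TZVP//B3LYP-D3(BJ)/def2-SVP in the gas phase. On the height, the blind forecast of 48.0 kcal/mol for the barrier in electronic energy above the minimum at the reactant end of the path at ωB97M-V/def2-TZVP//B3LYP-D3(BJ)/def2-SVP in the gas phase was 51.7 kcal/mol too low.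

Where do the four atoms stand at the top? The optimised saddle point has lengths of 2.23 Å for C5-C6 and 2.29 Å for C9-O7 and 2.42 Å for C5-C9 and 1.95 Å for C6-O7 at the transition state. The forecast of 2.02 Å for C6-O7 was 0.07 Å too long, which counts as a hit. For the bond that O7 is to make, the forecast of 1.95 Å for C9-O7 was 0.34 Å too short.

How far has each bond changed there? A definition is needed: bond orders are Wiberg bond orders in the IAO basis and charges are IAO charges, at B3LYP-D3(BJ)/def2-SVP. In these terms C5-C9 has made 83% of its change in bond order at the transition state, and C6-O7 has made 64% of its change in bond order. Of the new bonds, C5-C6 has made 34% of its change in bond order, and C9-O7 has made 10% of its change in bond order.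

In short: a barrier of 99.7 kcal/mol in electronic energy above the minimum at the reactant end of the path at ωB97M-V/def2-TZVP//B3LYP-D3(BJ)/def2-SVP in the gas phase; C5-C6 at 2.23 Å and C9-O7 at 2.29 Å and C5-C9 at 2.42 Å and C6-O7 at 1.95 Å at the transition state.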